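`Brc1ccc([S@:9](=[O:8])[S:3][CH:4]2CCCC2)cc1`

Let us start with what hangs on each reacting atom. S9 carries a para-bromophenyl ring, a doubly bonded oxygen O8 and a single bond to S3. S3 is bonded to C4, a carbon of a cyclopentane ring, and C4 bears H4. Drawn out in full, the step is `Brc1ccc([S@:9](=[O:8])[S:3][CH:4]2CCCC2)cc1>>Brc1ccc([S:9][OH:8])cc1.C1CC[C:4](=[S:3])C1`.

As drawn, from left to right, this step is a syn elimination of a thiosulfinate over five centres, giving a thiocarbonyl compound and a sulfenic acid.

On the board, H4-O8 forms, H4-C4 breaks and S3-S9 breaks, while C4-S3 rises to a double bond and S9-O8 drops to a single bond. The reacting atoms O8, S9, S3, C4 and H4 form a ring of five atoms at the transition state.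

How high should this climb be? The forecaster reasoned that the sulfur-sulfur bond would be weaker and longer than a carbon-sulfur bond and would break at lower cost. It reasoned that the hydrogen on C4 would be somewhat acidified by the adjacent sulfur. It thought the forming thiocarbonyl would be stabilised by the secondary carbon of the ring. The bromophenyl group was thought to make O8 less basic and to stabilise the sulfenic acid fragment, and the forecaster judged that these effects would roughly cancel. The forecaster expected a barrier a little under that of a simple sulfoxide elimination.

And the overall balance? The forecaster reasoned that the C4-H4 and S3-S9 bonds would be exchanged for the H4-O8 bond and a rather weak pi bond between C4 and S3. It thought a thiocarbonyl pi bond would be notably weaker than an alkene pi bond. It expected S9-O8 to lose much of its double-bond character. The forecaster concluded that one molecule giving two fragments should be clearly uphill.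

Now we fix our terms. The level is ωB97M-V/def2-TZVP//B3LYP-D3(BJ)/def2-SVP in the gas phase, the energies are given in electronic energy and a barrier is counted from the reactant at its lowest located minimum, unless something else is named.

The calculation gives a 29.3 kcal/mol barrier at ωB97M-V/def2-TZVP//B3LYP-D3(BJ)/def2-SVP in the gas phase, in electronic energy, above the reactant at its lowest located minimum. On the height of the climb, the blind forecast of 30.0 kcal/mol for the barrier in electronic energy above the reactant at its lowest located minimum at ωB97M-V/def2-TZVP//B3LYP-D3(BJ)/def2-SVP in the gas phase turned out 0.7 kcal/mol too high, which counts as a hit.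

We can also begin the count at another point, and that count comes to a 29.3 kcal/mol barrier at ωB97M-V/def2-TZVP//B3LYP-D3(BJ)/def2-SVP in the gas phase, in electronic energy, above the minimum at the reactant end of the path.

We turn to the method, and one set of structures, the saddle point and the minima on both sides as optimised at B3LYP-D3(BJ)/def2-SVP, gives a barrier in electronic energy above the reactant at its lowest located minimum in the gas phase of 16.3 kcal/mol at B3LYP-D3(BJ)/def2-SVP, 24.7 kcal/mol at B3LYP-D3(BJ)/def2-TZVP, 20.1 kcal/mol at ωB97X-D/def2-SVP, 29.1 kcal/mol at ωB97X-D/def2-TZVP and 29.3 kcal/mol at ωB97M-V/def2-TZVP. We take each shift in turn. With B3LYP-D3(BJ)/def2-SVP as the reference, B3LYP-D3(BJ)/def2-TZVP//B3LYP-D3(BJ)/def2-SVP gives a barrier, counted from the reactant at its lowest located minimum, that is 8.4 kcal/mol higher, in electronic energy in the gas phase. Next, with B3LYP-D3(BJ)/def2-SVP as the reference, ωB97X-D/def2-SVP//B3LYP-D3(BJ)/def2-SVP gives a barrier, counted from the reactant at its lowest located minimum, that is 3.8 kcal/mol higher, in electronic energy in the gas phase. Then, with B3LYP-D3(BJ)/def2-SVP as the reference, ωB97X-D/def2-TZVP//B3LYP-D3(BJ)/def2-SVP gives a barrier, counted from the reactant at its lowest located minimum, that is 12.8 kcal/mol higher, in electronic energy in the gas phase.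

Where does the step lead? The step ends with a reaction energy of 4.0 kcal/mol at ωB97M-V/def2-TZVP//B3LYP-D3(BJ)/def2-SVP in the gas phase, in electronic energy, between the minima at the two ends of the path. The same pair of minima shows a reaction energy of -6.3 kcal/mol at B3LYP-D3(BJ)/def2-SVP in the gas phase, in electronic energy, between the minima at the two ends of the path. The step also has a reaction energy of 15.2 kcal/mol at ωB97M-V/def2-TZVP//B3LYP-D3(BJ)/def2-SVP in the gas phase, in electronic energy, between the separate, relaxed molecules of the two sides. The blind forecast of 14.0 kcal/mol for the reaction energy in electronic energy between the separate, relaxed molecules of the two sides at ωB97M-V/def2-TZVP//B3LYP-D3(BJ)/def2-SVP in the gas phase turned out 1.2 kcal/mol too low, which counts as a hit.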